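`CC(=O)O[CH2:4][CH2:2][O:5][CH:9]=[O:8]`

Look at the left side of this reaction, and at what sits on C4 and C2: `CC(=O)O[CH2:4][CH2:2][O:5][CH:9]=[O:8]>>CC(=O)O[CH:4]=[CH2:2].[O:5]=[CH:9][OH:8]`. You will see that C4 carries the acetate oxygen and two hydrogens, one of them H4. Right beside it, C2 carries two hydrogens and O5. O5 belongs to a formate group, in which C9 holds one hydrogen and the double bond to O8. So the molecule is a two-carbon chain with an ester oxygen on each carbon, acetate at one end and formate at the other.

Which of the two esters reacts? Read the right side. The acetate group is still there on C4, unchanged, while the formate group has left the chain. O5, C9 and O8 end up with H4 as formic acid, and C4 and C2 remain as the vinyl part of vinyl acetate.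

Now count the changes. Where does H4 go? It starts on C4 and ends on O8, the carbonyl oxygen of the formate group, so H4-C4 breaks and H4-O8 forms. What about O5? It loses its link to the chain, so C2-O5 breaks, and C4-C2 rises to a double bond. Inside the formate group the two oxygens trade roles: O5 ends as the carbonyl oxygen and O8 as the hydroxyl oxygen. All six of these changes belong to the same step. Now follow the atoms around: H4, C4, C2, O5, C9, O8, and back to H4. At the saddle point these reacting atoms form a ring of six atoms.

How high is that pass?

No structure was relaxed in a solvent: each number there rests on single points at the gas-phase geometries and is set against the gas phase; energies are electronic, at B3LYP-D3(BJ)/def2-SVP, the barrier counted from the minimum at the reactant end of the path; 0.5 kcal/mol or less counts as about the same. For this step the calculation gives a barrier of 50.8 kcal/mol in the gas phase. In the conductor-like model acetonitrile raises the barrier by 0.1 kcal/mol and toluene raises it by 0.1 kcal/mol: both count as about the same as in the gas phase. In SMD acetonitrile raises the barrier by 0.3 kcal/mol and toluene raises it by 0.3 kcal/mol: both count as about the same as in the gas phase. The conductor-like model and SMD lie within 0.5 kcal/mol of each other in the barrier, for each solvent. By charge is meant the IAO charge.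

The named atoms are H4, C4 and C2 of the chain and O5, C9 and O8 of the formate group; at them H4-C4 and C2-O5 break, H4-O8 forms, C4-C2 and O5-C9 each rise to a double bond, and C9-O8 drops to a single bond. At the transition state the named atoms bear 0.37 e more charge, signs aside, than at the reactant end of the path. In every 100 steps computed alike whose named atoms bear over 0.10 e more charge, signs aside, at the transition state, acetonitrile in the conductor-like model lowers the barrier in 64, raises it in 16 and leaves it about the same in 20: this step belongs to the 20 with about the same barrier; in SMD acetonitrile leaves this step's barrier about the same.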